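What could the forecaster see, and what not? It saw the two reactants, `[NH:3]=[CH2:6]` and `C#[C:4]/[C:7](C)=[N:9]\[H]`, the two products, `C[C:7]#[N:9]` and `C#[C:4][CH2:6][NH2:3]`, and the list of bonds that change. It saw no length, no bond order and no energy from any calculation.

What do the drawn structures say by themselves? In the reactants C4 is bonded to C7 and H9 to N9. In the products C4 is bonded to C6 and the former H9 to N3. C6-C4 forms and N3-H9 forms. C4-C7 breaks and H9-N9 breaks. The double bond between C7 and N9 is drawn as a triple bond in the product, and the double bond between C6 and N3 is drawn as a single bond. The reacting atoms C6, N3, H9, N9, C7 and C4 form a ring of six atoms at the transition state.

How did the forecaster arrive at a barrier? The forecaster reasoned that a migrating carbon should move with greater difficulty than a migrating hydrogen would. It reasoned that carbon could not bridge two centres with a spherical orbital, so that its old bond and its new bond would both have to be long and weak at the transition state. The forecaster thought that the cost of stretching a carbon-carbon single bond would outweigh the help from a favourable energy change. It expected some relief from the alkynyl character of C4, which was thought to let this carbon keep partial bonds to two neighbours. It also expected a slight stabilisation of the developing nitrile carbon by the methyl group.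

What did this reasoning imply for the two carbon-carbon distances? The forecaster expected C4-C7 to be strongly stretched at the transition state. It expected C6-C4 to be longer still.

And how would the transition state look as a whole? The forecaster pictured bond making and bond breaking as comparably advanced, with the hydrogen shared between the two nitrogen atoms. It concluded that the transition state should be called central.

The energies are electronic energies at B3LYP-D3/TZVP in the gas phase, each side as the set optimised it, each molecule on its own: the energies and the saddle point come from the RGD1 data set, which assigned the saddle point to this reaction with a trained classifier and reports no path followed from it at a DFT level. Ours are the bond orders (Wiberg, IAO basis) and the IAO charges, at B3LYP-D3(BJ)/def2-SVP on the set's geometries.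

How long is the new carbon-carbon contact? The optimised saddle point has C6-C4 measuring 1.92 Å at the transition state. On this distance, the forecast of 2.20 Å for C6-C4 came out 0.28 Å too long.

What of the carbon-carbon bond that breaks? The same structure shows C4-C7 measuring 1.63 Å. The forecast of 2.05 Å for C4-C7 came out 0.42 Å too long.

Where does the hydrogen stand between the two nitrogen atoms? The geometry puts N3-H9 measuring 1.19 Å and H9-N9 measuring 1.35 Å.

How far has each bond come in terms of bond order? For the two bonds at carbon: C6-C4 stands at 48% of its change in bond order, and C4-C7 stands at 27% of its change in bond order. For the two bonds at hydrogen: N3-H9 stands at 57% of its change in bond order, and H9-N9 stands at 59% of its change in bond order. C6-C4 is further along than C4-C7 at the transition state. The two nitrogen-carbon bonds of the ring show a C7-N9 bond order of 2.16 at the transition state and a C6-N3 bond order of 1.41.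

What comes of these shares over all four bonds? The four forming and breaking bonds have made 48% of their change in bond order on average. As to the look of the transition state, the blind forecast that the transition state would be central holds: the saddle point is central.

How do the two sides compare in energy? The calculation gives a reaction energy that comes to -17.7 kcal/mol. For the way back it has a 54.2 kcal/mol reverse barrier above the separate products.

How high is the forward climb? The saddle point stands for a barrier above the separate reactants that comes to 36.5 kcal/mol. Here the blind forecast of 41.0 kcal/mol for the barrier came out 4.5 kcal/mol too high.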